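`C/[CH:1]=[N:4]\N.C[N:9](C)[C:8]#N`

On the hydrazone of acetaldehyde, C1 bears a methyl group and one hydrogen, and N4 bears an amino group; as drawn, these two groups stand cis across the double bond between C1 and N4. On dimethylcyanamide, N9 bears two methyl groups and C8 is the carbon of the cyano group: `C/[CH:1]=[N:4]\N.C[N:9](C)[C:8]#N>>C[CH:1]([C:8]#N)[N:4](N)[N:9](C)C`. In this step a carbon-carbon bond forms, a nitrogen-nitrogen bond forms, a carbon-nitrogen bond breaks and a carbon-nitrogen double bond becomes a single bond; the steps of its class, steps that start from two molecules, taken from a public data set and computed anew, all share this pattern of bonds between the same elements. Of a structure only the changing bonds, and which of them have an atom in common, decide on membership; 10 non-hydrogen atoms is the largest member's size.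

Which atoms react? Two come from each molecule: C1 and N4 from the hydrazone, C8 and N9 from dimethylcyanamide. Among these four, C1 alone bears a hydrogen.

Which bonds change? In dimethylcyanamide N9-C8 breaks, and each of its two atoms finds a new partner at the double bond of the hydrazone. C8-C1 forms, N9-N4 forms, and C1-N4 drops to a single bond.

What shape do the reacting atoms take on the way? At the saddle point they form a ring of four atoms, in the sequence C1, N4, N9, C8.

What is new in the product? Two molecules have become one, `C[CH:1]([C:8]#N)[N:4](N)[N:9](C)C`. C1 now has four neighbours, with the cyano group as the new one, and N4 now bears the dimethylamino group beside its amino group.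

Barriers from the separated molecules, in electronic energy, in the gas phase, on geometries optimised at B3LYP-D3(BJ)/def2-SVP.

At M06-2X/def2-TZVP this step's barrier is 63.4 kcal/mol, at ωB97M-V/def2-TZVP 60.9 kcal/mol: a move by -2.5 kcal/mol. Of its class 44 steps are computed alike: for them that move has a median of -1.7 kcal/mol, and eight of ten lie between -2.5 kcal/mol and -0.9 kcal/mol: this step lies at the lower edge of that span. For a next step computed alike expect the barrier at ωB97M-V/def2-TZVP within 0.8 kcal/mol of its barrier at M06-2X/def2-TZVP plus the class's median: eight of ten or more of the counted steps lay inside. Taken as it is, this step's barrier at M06-2X/def2-TZVP misses the one at ωB97M-V/def2-TZVP by 2.5 kcal/mol; the class's median added gives a sum of 61.7 kcal/mol, 0.8 kcal/mol away: within the allowance. This step is one of the 44 steps counted.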